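The reaction is `F[C:6](=[CH2:1])[CH:4]=[O:3].CCO[CH:7]=[CH2:8]>>CCO[C@@H:7]1[CH2:1][C:6](F)=[CH:4][O:3][CH2:8]1`. In `F[C:6](=[CH2:1])[CH:4]=[O:3]` the fluorine sits on C6, which also carries the terminal methylene C1 and the aldehyde carbon C4, and C4 is doubly bonded to O3. The four atoms C1, C6, C4 and O3 make a chain of alternating double and single bonds. In `CCO[CH:7]=[CH2:8]` the ethoxy group sits on C7, and C8 is the unsubstituted methylene end of the vinyl group. The product `CCO[C@@H:7]1[CH2:1][C:6](F)=[CH:4][O:3][CH2:8]1` is a ring of six atoms. C1-C7 forms and O3-C8 forms. C1-C6 drops to a single bond, C4-O3 drops to a single bond, C7-C8 drops to a single bond, and C6-C4 rises to a double bond, so the fluorine ends up on the double bond of the ring. At the transition state the reacting atoms form a ring of six atoms, and the arrangement is exo.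

From the structures alone, the forecaster reasoned that the ethoxy group pushes electron density onto C8. It reasoned that O3 takes up that density and that the fluorine on C6 sharpens the polarity, but it mistook O3 for the electrophilic end, which in this unsaturated aldehyde is C1. The forecaster concluded that O3-C8 would change before C1-C7 along the path. A separate charged intermediate was not expected for a neutral aldehyde without a surrounding medium, so both bonds should close in one stage. The forecaster judged that bond formation would be incomplete at the top of the barrier, so the transition state should be early. The barrier was expected to be that of a polarised ring closure between two partners that the forecaster thought only mildly suited to each other.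

Two conventions come first. For the energies, the level is B3LYP-D3(BJ)/def2-SVP in the gas phase and the energies are given in electronic energy, unless something else is named; a barrier is counted from the complex of the two partners. For the bonds, the charges are IAO charges and the bond orders are of Wiberg's kind, in the IAO basis.

The path is followed from the reactant end, with the two gaps between the partners as the thing to look at. Near the start, 4% into the stretch of the path in which the bonds change, the electronic energy at B3LYP-D3(BJ)/def2-SVP in the gas phase stands at 12.6 kcal/mol above the complex of the two partners; C1-C7 is 2.55 Å long (bond order 0.06), O3-C8 is 2.43 Å long (0.06). The next place to inspect the same two contacts is the top of the profile. There, 51% into that stretch the energy stands at 30.8 kcal/mol; C1-C7 is 2.07 Å long (bond order 0.45), O3-C8 is 2.02 Å long (0.39). As to the location of the saddle point, the transition state lies at 53% of the stretch of the path in which the bonds change. On this matter of position, the blind forecast that the transition state would be early does not hold: judged by how far the bond changes have come, the transition state is central.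

How do the two new bonds stand to each other along the path? For the carbon-carbon contact, C1-C7 is half changed at 53% of the stretch of the path in which the bonds change. For the oxygen-carbon contact, O3-C8 is half changed at 57% of that stretch. Regarding the sequence, the blind forecast that O3-C8 would change before C1-C7 along the path has the numbers leaning against it: the half-change points and the bond orders at the top of the profile put C1-C7 slightly ahead, though not by enough on every measure for a firm call. The forecast that the path would run in one stage holds: the path has a single stage.

What remains is the height of the climb. The profile just followed corresponds to a 30.8 kcal/mol barrier in electronic energy above the complex of the two partners at B3LYP-D3(BJ)/def2-SVP in the gas phase. On the same geometries the calculation also gives a 36.4 kcal/mol barrier in electronic energy above the complex of the two partners at ωB97M-V/def2-TZVP//B3LYP-D3(BJ)/def2-SVP in the gas phase. For the height, the blind forecast of 17.0 kcal/mol for the barrier in electronic energy above the complex of the two partners at B3LYP-D3(BJ)/def2-SVP in the gas phase lies 13.8 kcal/mol under the calculated value.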